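Bonds to break and to make, by label, in `CC(=O)[C@H:6]1[CH:7]=[N:2][CH2:5]1>>CC(=O)/[CH:6]=[CH:7]\[N:2]=[CH2:5]`: C6-C5 breaks, C6-C7 rises to a double bond, N2-C5 rises to a double bond, and C7-N2 drops to a single bond.

As drawn, from left to right, this step is a four-electron ring opening of a 1-azetine.

The reactant is a four-membered ring of three carbons and one nitrogen. Round the ring, C6 is joined to C7 and to C5, C7 is joined to N2 by the one ring double bond, and N2 is joined to C5. C6-C5 and C7-N2 are opposite sides of the ring and share no atom. C7 carries one hydrogen, N2 carries none, and C5 is a methylene carbon with two hydrogens. C6 is the substituted ring atom: it holds one hydrogen and an acetyl group, bonded through the carbonyl carbon, and it is the one stereocentre of the reactant, drawn with a defined configuration. The acetyl group lies outside the ring, and its carbon-oxygen double bond and methyl group are drawn the same on both sides of the arrow.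

The product, `[CH2:5]=[N:2]/[CH:7]=[CH:6]\C(C)=O`, is an open chain. New in it is the double bond between C6 and C7, drawn cis, with the acetyl group on C6 and N2 on C7 on the same side. Also new is the double bond between N2 and C5, with C5 now a terminal methylene end. C6 now bears its hydrogen and the acetyl group on a double-bonded carbon. The chain as drawn has three double bonds, the carbonyl, C6-C7 and N2-C5, each separated from the next by one single bond.

Barriers from the reactant at its lowest located minimum, in electronic energy, in the gas phase, on geometries optimised at B3LYP-D3(BJ)/def2-SVP.

This step's barrier reads 29.5 kcal/mol at B3LYP/def2-SVP and 28.5 kcal/mol at B3LYP-D3(BJ)/def2-SVP, a move by -1.0 kcal/mol.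

Among the 328 steps of its class computed alike the median move is -0.3 kcal/mol; between -1.3 kcal/mol and +0.3 kcal/mol lie eight of ten: this step lies inside that span.

A small median move, -0.3 kcal/mol: on a next step of this class computed alike allow for 1.0 kcal/mol around the barrier at B3LYP/def2-SVP with the median added: so near the sum came to the barrier at B3LYP-D3(BJ)/def2-SVP in eight of ten or more of these steps.

On this step itself 29.5 kcal/mol with the median added gives 29.2 kcal/mol, 0.7 kcal/mol from the 28.5 kcal/mol at B3LYP-D3(BJ)/def2-SVP: within that allowance.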